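Take `C1CCC[CH:3](C1)[N:4]([CH:2]1CCCC1)[C:6]([c:5]1noc(c1)CCC)=[O:1]`, molecule A, and start at its propyl chain. That chain sits on a five-membered isoxazole ring, whose ring atom C5 carries the carbonyl carbon C6. From C6 you step to O1 on one side and to N4 on the other, and N4 holds a cyclopentyl ring through C2 and a cyclohexyl ring through C3. Now take `C(F)(F)(F)c1cc(C(F)(F)F)c[c:12]([C:14]([N:9]2[C@H:8](CC[CH2:13]2)[C:7](=O)[NH:10]c2ccc(Cl)cc2)=[O:11])c1`, molecule B, and start at its chlorophenyl end. That ring sits on a nitrogen bearing H10, and this nitrogen leads to the carbonyl carbon C7 and on to C8 of a five-membered ring. The ring nitrogen N9 is bonded to C8, to C13 and to C14, which carries O11 and, through C12, a phenyl ring with two trifluoromethyl groups. What moves in these two drawings? Each shows a turn around the carbon-nitrogen bond of a tertiary amide. At that bond you see the same pattern twice: a carbonyl carbon bearing a ring, joined to a nitrogen bearing two carbons. Energies and structures were computed with the neural network potential OrbMol v2. The pattern differs in its details: N4 holds two separate rings, whereas N9 ties C8 and C13 into one ring, and C6 bears an isoxazole, whereas C14 bears a phenyl ring. How does molecule A go round? C2 and C3 of molecule A trade places: C2 is on the side of O1 before the turn, C3 after the turn. C6-N4 of molecule A is 1.35 Å before the turn, 1.42 Å in the transition structure and 1.35 Å after the turn. C5-C6 of molecule A turns as well on the way, and a turn about N4-C2 of molecule A comes with the motion. The potential mimics ωB97M-V/def2-TZVPD. What does the turn cost? Gas-phase electronic energy is meant, counted from the first minimum. You read a barrier of 11.3 kcal/mol for molecule A. Each barrier comes from one starting conformer only. The second minimum of molecule A sits 2.1 kcal/mol above the first. Now go to the ring nitrogen. C13 and C8 of molecule B trade places: C13 is on the side of O11 before the turn, C8 after the turn. C14-N9 of molecule B moves from 1.36 Å through 1.42 Å at the transition state to 1.34 Å. Where does H10 travel? H10···O11 of molecule B goes from 3.2 Å before the turn to 2.4 Å in the transition structure and to 1.9 Å after the turn. A turn about C7-C8 of molecule B comes with the motion, and C14-C12 of molecule B turns as well on the way. Here you read a barrier of 16.3 kcal/mol for molecule B. One saddle point was found in each molecule, and more may exist. The end minus the start of molecule B is 0.3 kcal/mol, too little to call one the lower. Set the two side by side. From molecule A to molecule B the barrier goes up by 5.0 kcal/mol. Look back at the drawings: N4 and N9 carry different groups, and H10 appears in molecule B alone. These are different molecules, so a gap in barrier need not come from the axis alone.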